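`C=C[N:7]([CH3:3])[CH2:6][N:8](N)N`

The starting amine carries a vinyl group and the methyl carbon C3 on N7, and the methylene carbon C6 links N7 to N8, which bears two amino groups: `C=C[N:7]([CH3:3])[CH2:6][N:8](N)N>>C=C[N:7]=[CH2:6].N[N:8](N)[CH3:3]`. The steps of one class all share one pattern of changing bonds between the same elements; in this step a carbon-nitrogen bond forms, two carbon-nitrogen bonds break and a carbon-nitrogen single bond becomes a double bond; the members are steps that start from one molecule, taken from a public data set and computed anew. For the class it counts which bonds change and which of them share an atom, nothing else in the molecule; no member has more than 10 non-hydrogen atoms.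

In `C=C[N:7]([CH3:3])[CH2:6][N:8](N)N`, N7 is a tertiary amine nitrogen with three carbon neighbours: C3, C6 and the inner carbon of the vinyl group. N8 has one carbon neighbour, C6, and two nitrogen neighbours, which makes it the middle atom of a chain of three nitrogens. C6 carries two hydrogens besides its two nitrogens, and C3 carries three hydrogens besides N7. No charge is drawn on any atom, and the starting amine holds no ring. C3-N7 breaks and C3-N8 forms, which gives the methyl carbon a new nitrogen partner. N8-C6 breaks and C6-N7 rises to a double bond. At the saddle point C3, N7, C6 and N8 form a ring of four atoms. The one molecule gives two. One product, `C=C[N:7]=[CH2:6]`, is new in its double bond between N7 and C6. The other, `[CH3:3][N:8](N)N`, has N8 bearing C3 in place of C6.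

Both barriers count from the minimum at the reactant end of the path, at B3LYP-D3(BJ)/def2-SVP, with geometries and harmonic frequencies of that level, as an ideal gas at 298.15 K and 1 atm; in this class one molecule passes through the saddle point. Three terms lead from the electronic barrier to the free energy of activation: zero-point energy, thermal enthalpy, and minus the temperature times the entropy, each as a change. This step's barrier is 82.6 kcal/mol in electronic energy and 79.5 kcal/mol in free energy: a correction of -3.1 kcal/mol. 156 of this class's steps give a median correction of -1.9 kcal/mol; their middle four fifths span -3.6 kcal/mol to -0.6 kcal/mol; the step told here lies inside that range. An estimate for a further step of the class: its electronic barrier with 1.9 kcal/mol taken off, give or take 1.7 kcal/mol; at least four counted steps in five bear that out. Here: 82.6 kcal/mol less 1.9 kcal/mol leaves 80.7 kcal/mol, against 79.5 kcal/mol computed: 1.2 kcal/mol apart, inside the margin.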